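`CN(C)C(=O)c1cc[c:7]2c(c1)[c:3]([C:2](=[O:10])[O-:8])[n:6][o:1]2`

The bonds to name are the two that must break, C2-C3 and N6-O1, in this reaction: `CN(C)C(=O)c1cc[c:7]2c(c1)[c:3]([C:2](=[O:10])[O-:8])[n:6][o:1]2>>CN(C)C(=O)c1cc[c:7]([O-:1])c([C:3]#[N:6])c1.[C:2](=[O:10])=[O:8]`. The step drawn here, read from left to right, is a Kemp decarboxylation, in which a 1,2-benzisoxazole-3-carboxylate loses carbon dioxide as the N-O bond breaks, drawn as one step. On the left, the five-membered ring holds O1, N6, C3, C7 and one unlabelled ring carbon, and it shares the bond between those two carbons with a benzene ring. That benzene ring also carries the dimethylamide group, which is drawn the same on both sides. C3 bears the carboxylate group: C2 with O10 doubly bonded and O8 singly bonded and carrying the negative charge. On the right, O1 stays on C7 and now carries the negative charge, C3 and N6 make up a cyano group on the ring, and C2 has left with O8 and O10 as carbon dioxide. No new bond joins two atoms that were apart on the left. O8-C2 rises to a double bond. C3-N6 rises to a triple bond. What the drawing leaves open is the height of the barrier and the way the two breaking bonds share out the path.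

Throughout, by bond order is meant the Wiberg bond order in the IAO basis. The level is B3LYP-D3(BJ)/ma-def2-SVP (with p functions on hydrogen) in a conductor-like polarizable continuum model of acetonitrile, the energies are given in electronic energy and a barrier is counted from the minimum at the reactant end of the path, unless something else is named; the geometries were optimised in that medium too. The path has a single stage. C2-C3 and N6-O1 are the bonds to look at along the path, and the calculation has them here: 1% of the way along the stretch of the path in which the bonds change, the electronic energy at B3LYP-D3(BJ)/ma-def2-SVP (with p functions on hydrogen) in a conductor-like polarizable continuum model of acetonitrile lies 3.8 kcal/mol above the minimum at the reactant end of the path; C2-C3 measures 1.55 Å (bond order 0.87), N6-O1 measures 1.47 Å (0.97).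

Where does the transition state lie? 55% of the stretch of the path in which the bonds change lies before the transition state. How far have the two breaking bonds come there? The two breaking bonds have made 55% of their change in bond order at the transition state, on average: by that measure (under 40% early, over 60% late) it is central; where it lies on the way, in per cent of the stretch, is another measure. How high is that transition state? The calculation gives a barrier of 19.5 kcal/mol at B3LYP-D3(BJ)/ma-def2-SVP (with p functions on hydrogen) in a conductor-like polarizable continuum model of acetonitrile, in electronic energy, above the minimum at the reactant end of the path. Beside it stands a barrier of 27.1 kcal/mol at ωB97M-V/def2-TZVP//B3LYP-D3(BJ)/ma-def2-SVP (with p functions on hydrogen) in a conductor-like polarizable continuum model of acetonitrile, in electronic energy, above the minimum at the reactant end of the path.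

Do C2-C3 and N6-O1 change together or one after the other? Along the path N6-O1 changes before C2-C3. N6-O1 has made half of its change by 43% of the stretch of the path in which the bonds change, and C2-C3 has made half of its change by 59% of that stretch.

Once more C2-C3 and N6-O1 are the bonds to look at: 99% of the way along the stretch of the path in which the bonds change, the electronic energy at B3LYP-D3(BJ)/ma-def2-SVP (with p functions on hydrogen) in a conductor-like polarizable continuum model of acetonitrile lies 3.1 kcal/mol above the minimum at the reactant end of the path; C2-C3 measures 2.27 Å (bond order 0.08), N6-O1 measures 2.50 Å (0.04). From the point at 99% of that stretch the energy has 28.2 kcal/mol yet to fall to the minimum at the product end of the path. The step as drawn comes out with a -25.1 kcal/mol reaction energy at B3LYP-D3(BJ)/ma-def2-SVP (with p functions on hydrogen) in a conductor-like polarizable continuum model of acetonitrile, in electronic energy, between the minima at the two ends of the path.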